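Two reactions are drawn side by side, and they differ in one group. The isopropyl member runs as `CC(=O)[C@@H:4]([CH2:9]C(C)C)[O:6][CH:3]=[O:8]>>CC(=O)/[CH:4]=[CH:9]/C(C)C.[O:6]=[CH:3][OH:8]`, and the trifluoromethyl member starts from `CC(=O)[C@H:4]([CH2:9]C(F)(F)F)[O:6][CH:3]=[O:8]`. In both, C4 carries an acetyl group and the oxygen O6 of a formate group. O6 is joined to C3, which also bears the carbonyl oxygen O8. The neighbouring carbon C9 carries H9 and the group that varies: isopropyl in one member, trifluoromethyl in the other.

As drawn, H9-O8 forms, H9-C9 breaks and C4-O6 breaks, while C9-C4 and C3-O6 rise to double bonds and C3-O8 drops to a single bond. The reacting atoms make a ring of six atoms at the transition state. The change therefore sits on C9, an atom that loses a bond, and right next to C4.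

What might one expect from this swap? The forecaster reasoned that the trifluoromethyl group would make H9 more acidic and would stabilise the negative charge on C9 as H9 departs. The isopropyl group was thought to push electron density onto C9 and make H9 harder to remove. The forecaster expected this effect on H9 to outweigh a slight penalty that the trifluoromethyl group should put on the product alkene. It concluded that the trifluoromethyl member would have the lower barrier and that a clear gap would separate the two.

Here the level is ωB97M-V/def2-TZVP//B3LYP-D3(BJ)/def2-SVP in the gas phase, energies are told in electronic energy and a barrier is measured from the reactant at its lowest located minimum, save where something else is named. As to the order of the two members, the blind forecast that the trifluoromethyl member would have the lower barrier holds: the barrier in electronic energy above the reactant at its lowest located minimum at ωB97M-V/def2-TZVP//B3LYP-D3(BJ)/def2-SVP in the gas phase for the isopropyl member, 52.7 kcal/mol, is higher than that for the trifluoromethyl member, 51.5 kcal/mol. The blind forecast of 2.5 kcal/mol for the gap by which the trifluoromethyl member would lie below the other, both barriers taken in electronic energy above the reactant at its lowest located minimum at ωB97M-V/def2-TZVP//B3LYP-D3(BJ)/def2-SVP in the gas phase, came out 1.3 kcal/mol too large, which counts as a hit.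

How far apart do the two barriers stand? Going from the isopropyl group to the trifluoromethyl group on C9, the barrier in electronic energy above the reactant at its lowest located minimum at ωB97M-V/def2-TZVP//B3LYP-D3(BJ)/def2-SVP in the gas phase of the trifluoromethyl member lies 1.2 kcal/mol below that of the isopropyl member.

What happens to the hydrogen in transit? By bond order is meant the Wiberg bond order in the IAO basis, by charge the IAO charge, at B3LYP-D3(BJ)/def2-SVP. The group stands on C9. How long is H9-C9 in each member? H9-C9 at the transition state of the isopropyl member, 1.26 Å, is shorter than that bond at the transition state of the trifluoromethyl member, 1.34 Å. The partner that receives H9 is O8, and H9-O8 at the transition state of the isopropyl member, 1.38 Å, is longer than that bond at the transition state of the trifluoromethyl member, 1.27 Å. H9-C9 and H9-O8 are about equally far along at the transition state of the isopropyl member, and at the transition state of the trifluoromethyl member, H9-C9 and H9-O8 are about equally far along.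

Which charges differ on the atoms that give and take H9? On the carbon, the charge on C9 at the transition state of the trifluoromethyl member, -0.37 e, is more negative than that at the transition state of the isopropyl member, -0.29 e. On the oxygen, the charge on O8 at the transition state of the trifluoromethyl member, -0.43 e, is more positive than that at the transition state of the isopropyl member, -0.46 e. The two members are about the same in the charge on H9 and the charge on C4, all at the transition state.

Where does the saddle point sit on the path, and where does the path end? The transition state is central in both members. At the end of the path stand the alkene and formic acid, and the reaction energy in electronic energy between the separate, relaxed molecules of the two sides at ωB97M-V/def2-TZVP//B3LYP-D3(BJ)/def2-SVP in the gas phase for the trifluoromethyl member, 18.9 kcal/mol, is higher than that for the isopropyl member, 14.8 kcal/mol.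

That leaves the bond on the neighbouring carbon. How does C4-O6 compare in the two members? C4-O6 at the transition state of the trifluoromethyl member, 1.97 Å, is shorter than that bond at the transition state of the isopropyl member, 2.07 Å. C4-O6 and H9-C9 are about equally far along at the transition state of the trifluoromethyl member. On the departing oxygen, the charge on O6 at the transition state of the isopropyl member, -0.48 e, is more negative than that at the transition state of the trifluoromethyl member, -0.44 e.

And the C4-O6 distance at the transition state: does it go along with the barrier in this pair?

In this pair the lower barrier in electronic energy above the reactant at its lowest located minimum at ωB97M-V/def2-TZVP//B3LYP-D3(BJ)/def2-SVP in the gas phase goes with the shorter C4-O6 distance at the transition state.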